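On seeing `CC` beside `OC1(O)CO1`, the forecaster thought of a methylene group handed from the three-membered ring to the alkane. The labelled reaction is `C[CH3:2].O[C:1]1(O)[O:3][CH2:9]1>>O[C:1](O)=[O:3].C[CH2:2][CH3:9]`. Read off the drawn structures, C9 is a ring atom bonded to C1 and to O3, and C1 bears two hydroxyl groups. Between reactants and products C9-C1 breaks and C9-O3 breaks, C2-H2 breaks, and C9-H2 forms and C2-C9 forms. The products are `O=C(O)O` and `CCC`.

The forecaster pictured C9 as a methylene fragment that would insert into the bond between C2 and H2. The forecaster reasoned that the partners were poorly matched, since it thought the alkane hydrogen unactivated and held that the ring carbon bears no group able to leave on its own. It reasoned that two ring bonds and a strong bond to hydrogen would have to be paid for with only partial return from the forming bonds, so a very high barrier was expected. For the geometry the forecaster expected the hydrogen transfer to be advanced, with the bond from C2 to H2 clearly stretched. The new carbon-carbon bond was expected to be still long, since the forecaster pictured the methylene approaching while the ring was opening. The forecaster judged that breaking and making would be roughly balanced at the saddle point, so a central transition state was expected.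

The geometry comes before the energies. At the saddle point the calculation gives 1.22 Å for C9-H2 and 1.86 Å for C2-C9 and 1.29 Å for C2-H2 and 1.77 Å for C9-C1 and 2.41 Å for C9-O3 at the transition state. To say how much bonding these distances carry, a convention is needed: bond orders are Wiberg bond orders in the IAO basis and charges are IAO charges, at B3LYP-D3(BJ)/def2-SVP on the data set's geometries. Around C9, the calculation gives a C9-H2 bond order of 0.47 at the transition state and a C2-C9 bond order of 0.55. For the two ring bonds of C9, the bond order of C9-C1 at the transition state, 0.61, is larger than that of C9-O3, 0.13. The remaining ring bond shows a C1-O3 bond order of 1.49 at the transition state. On how far the ring bonds have come: C9-O3 has made 86% of its change in bond order, and C9-C1 has made 36% of its change in bond order. For the bond of the alkane, C2-H2 has made 60% of its change in bond order. Over the whole set, the several forming and breaking bonds have made 57% of their change in bond order on average, and the calculation gives a synchronicity of 0.86 at the transition state. The charges found are -0.38 e on C9 at the transition state, 0.62 e on C1 and -0.63 e on O3.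

Now the question is how high the saddle point stands, and for that a convention is again required: the level is B3LYP-D3/TZVP in the gas phase and the energies are given in electronic energy, unless something else is named; a barrier is counted from the separate reactants, each as the data set optimised it on its own. The energies are the RGD1 data set's own, at B3LYP-D3/TZVP; the set assigned the saddle point to this reaction with a trained classifier and reports no path followed from it at a DFT level; bond orders and charges are ours, at B3LYP-D3(BJ)/def2-SVP on the data set's geometries. The calculation gives a 57.7 kcal/mol barrier in electronic energy at B3LYP-D3/TZVP in the gas phase (above the separate reactants, each as the data set optimised it on its own). For the balance of the two sides it gives a reaction energy of -36.7 kcal/mol in electronic energy at B3LYP-D3/TZVP in the gas phase (between the molecules of the two sides, each as the data set optimised it on its own). For the back reaction the calculation gives a 94.5 kcal/mol reverse barrier in electronic energy at B3LYP-D3/TZVP in the gas phase (above the separate products, each as the data set optimised it on its own).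

The verdicts can be taken item by item. On the height of the barrier: the blind forecast of 75.0 kcal/mol for the barrier in electronic energy at B3LYP-D3/TZVP in the gas phase (above the separate reactants, each as the data set optimised it on its own) came out 17.3 kcal/mol too high. On the new carbon-carbon bond: the blind forecast of 2.20 Å for C2-C9 at the transition state came out 0.34 Å too long. On the bond of the alkane to its hydrogen: the forecast of 1.35 Å for C2-H2 came out 0.06 Å too long, which counts as a hit. On the position of the saddle point: the blind forecast that the transition state would be central holds: this is a central transition state. A second calculation, at the more reliable ωB97M-V/def2-TZVP//B3LYP-D3(BJ)/def2-SVP and with each molecule at its lowest located minimum, gives this step a reaction energy of -46.9 kcal/mol.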